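The forecaster thought first of the conjugated chain in the drawing. The step in question is `C[C:1]([CH3:4])=[C:6](C)/[CH:7]=[N:5]/C(F)(F)F>>C[C:1](=[CH2:4])/[C:6](C)=[CH:7]\[NH:5]C(F)(F)F`. The step drawn here, read from left to right, is a [1,5] sigmatropic shift of hydrogen from a methyl group, cis to the imine carbon and facing the lone pair of nitrogen, to the nitrogen of a 1-azadiene, giving a dienamine. In the reactant, C1 carries two methyl groups, one of them C4, and is double-bonded to C6; C6 carries a third methyl group and is joined to C7, and C7 is double-bonded to N5, which bears the trifluoromethyl group. Read from the drawing, H4 leaves C4 and lands on N5: H4-C4 breaks and H4-N5 forms. Over the same chain, C4-C1 rises to a double bond, C1-C6 drops to a single bond, C6-C7 rises to a double bond and C7-N5 drops to a single bond. The product has a methylene end at C4, a double bond between C6 and C7, and a nitrogen that carries H4 and the trifluoromethyl group.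

The forecaster mistook the C4 methyl group, which is allylic, for an unactivated one, and so reasoned that a strong carbon-hydrogen bond would have to stretch on the way up, and that this stretching would carry the cost of the barrier. It also thought that the imine nitrogen would take up hydrogen better than a carbon end would. The forecaster expected the conjugation of the product to lower the barrier somewhat. The trifluoromethyl group was thought to draw electron density off nitrogen and make it a poorer acceptor, which should push the barrier back up. The forecaster concluded that the step should be close to thermoneutral. Two ends of similar acceptor strength should then share the hydrogen, and the forecaster inferred a central transition state. The forecaster guessed one figure for the barrier and one length for each of H4-C4 and H4-N5, and it expected both bonds to be stretched beyond their equilibrium values.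

The calculation now takes over. Unless something else is named, an energy here is an electronic energy at ωB97M-V/def2-TZVP on geometries from B3LYP-D3(BJ)/def2-SVP in the gas phase and a barrier is counted from the minimum at the reactant end of the path. For this step the calculation gives a 28.7 kcal/mol barrier at ωB97M-V/def2-TZVP//B3LYP-D3(BJ)/def2-SVP in the gas phase, in electronic energy, above the minimum at the reactant end of the path. The blind forecast of 33.0 kcal/mol for the barrier in electronic energy above the minimum at the reactant end of the path at ωB97M-V/def2-TZVP//B3LYP-D3(BJ)/def2-SVP in the gas phase came out 4.3 kcal/mol too high. The whole step comes with a reaction energy of 0.8 kcal/mol at ωB97M-V/def2-TZVP//B3LYP-D3(BJ)/def2-SVP in the gas phase, in electronic energy, between the minima at the two ends of the path. The path has a single stage, and the transition state on it has a single imaginary frequency of 1762i cm-1.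

The bond that must break enters with H4-C4 at 1.10 Å at the reactant end of the path. The optimised transition state has H4-C4 at 1.39 Å at the transition state. For the breaking bond, the forecast of 1.38 Å for H4-C4 came out 0.01 Å too short, which counts as a hit. In the same structure the bond under construction stands as H4-N5 at 1.33 Å. The forecast of 1.33 Å for H4-N5 came out exactly right, which counts as a hit. Once the hydrogen has arrived, the path ends with H4-N5 at 1.02 Å at the product end of the path.

For the electronic side of the step, by bond order is meant the Wiberg bond order in the IAO basis, by charge the IAO charge, at B3LYP-D3(BJ)/def2-SVP. The two bonds to H4 show H4-N5 with a bond order of 0.43 at the transition state and H4-C4 with a bond order of 0.44. H4-N5 makes up 52% of the stretching of the two forming and breaking bonds in the imaginary mode, while H4-C4 makes up 48% of the stretching of the two forming and breaking bonds in the imaginary mode. The chain itself shows C4-C1 with a bond order of 1.37 at the transition state and C1-C6 with a bond order of 1.34. The other two bonds of the chain stand as C6-C7 with a bond order of 1.42 and C7-N5 with a bond order of 1.40. On the atoms, the migrating hydrogen carries 0.16 e on H4 at the reactant end of the path, set against 0.23 e on H4 at the transition state. The carbon it leaves has -0.39 e on C4 at the reactant end of the path, set beside -0.44 e on C4 at the transition state. The nitrogen it goes to has -0.34 e on N5 at the reactant end of the path, set beside -0.34 e on N5 at the transition state.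

How far has each bond come? H4-N5 has made 49% of its change in bond order, and H4-C4 has made 54% of its change in bond order. On average the two forming and breaking bonds stand at 52% of their change in bond order, with a synchronicity of 0.96 at the transition state. The blind forecast that the transition state would be central holds: the transition state is central.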